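`O=[N+]([O-])c1ccc(-c2ccc(-[c:9]3[o:6][c:8](=O)[s:2][n:7]3)o2)cc1`

C9 bears a furan ring, joined through a carbon next to the furan oxygen, and C8 bears a carbonyl oxygen outside the ring. The second carbon next to the furan oxygen carries a phenyl ring, and that phenyl ring has a nitro group para to the furan link. The whole step reads `O=[N+]([O-])c1ccc(-c2ccc(-[c:9]3[o:6][c:8](=O)[s:2][n:7]3)o2)cc1>>O=[C:8]=[O:6].O=[N+]([O-])c1ccc(-c2ccc([C:9]#[N+:7][S-:2])o2)cc1`. The step drawn here, read from left to right, is a loss of carbon dioxide from a 1,3,4-oxathiazol-2-one to a nitrile sulfide.

The heterocycle of the reactant is a five-membered ring, and its atoms run C9, O6, C8, S2, N7 and back to C9. C9 is bonded to O6 and N7 inside this ring, with a double bond to N7 as drawn. C8 is bonded to O6 and S2, and its carbonyl oxygen is the third atom on it. S2 has two ring neighbours, C8 and N7, and carries no substituent; O6 likewise has two ring neighbours, C9 and C8. Two ring bonds break in this step: C9-O6 and S2-C8. The ring opens at both, and C8 leaves with O6 and the carbonyl oxygen as carbon dioxide, in which C8-O6 rises to a double bond, so that C8 bears two double bonds to oxygen. The other fragment keeps the sulfur-nitrogen bond of the ring and the bond from C9 to the furan ring. In it C9-N7 is a triple bond, N7 bears a formal positive charge and S2, now terminal, a formal negative charge.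

Geometries from B3LYP-D3(BJ)/def2-SVP; on them electronic energies in the gas phase, barriers from the reactant at its lowest located minimum. This step's barrier is 43.2 kcal/mol at M06-2X/def2-TZVP and 44.3 kcal/mol at ωB97M-V/def2-TZVP: it moves by +1.1 kcal/mol. Eight of ten of the 170 steps of its class computed alike show a move between +0.7 kcal/mol and +1.2 kcal/mol, with a median of +1.1 kcal/mol: this step lies inside that span. Add the class's median to a barrier at M06-2X/def2-TZVP: in eight of ten or more of these steps the sum lay within 0.4 kcal/mol of the barrier at ωB97M-V/def2-TZVP; on a next step of the class allow for as much. For this step too the sum came within the allowance: 44.3 kcal/mol, 0.0 kcal/mol from its barrier at ωB97M-V/def2-TZVP; without the median added the miss is 1.1 kcal/mol; this step is itself among the 170 steps counted.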